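Start with me at the reactant end of the path, before any bond has started to change, and read the reaction as drawn: `CC[CH:7]=[C:6]=O.COC(=O)OC[CH:4]=[O:2]>>CC[C@@H:7]1[C:6](=O)[O:2][C@@H:4]1COC(=O)OC`. As drawn, from left to right, this step is a [2+2] cycloaddition of a ketene with a carbonyl compound to a beta-lactone.

What do you have on the left? Two separate molecules. The one written at the start is the ketene. C7 and C6 are joined by a double bond, and C6 carries a second double bond, to an oxygen atom that bears no label. C7 carries an ethyl group and one hydrogen. C6 has no hydrogen and no other group. The other molecule is an aldehyde. C4 is joined to O2 by a double bond, and C4 carries one hydrogen and a methylene group. That methylene group is bonded to an oxygen atom of a methyl carbonate group, so the carbonate stands one carbon away from C4. O2 carries nothing further.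

Which bonds have to change? Look at the right-hand side and compare it atom by atom. C7 is now bonded to C4, so C7-C4 is a new bond. C6 is now bonded to O2, so C6-O2 is a new bond. Two bonds form in the same step, and no bond breaks outright. C7-C6 drops to a single bond. C4-O2 drops to a single bond. Each of the four reacting atoms stays bonded to its old neighbour.

And what does the product look like? It holds a four-membered ring of three carbons and one oxygen. Walk round it: C7, C6, O2, C4, and back to C7. C6 keeps its unlabelled oxygen as a carbonyl oxygen, which is no member of the ring. C7 still bears its ethyl group and its hydrogen. C4 still bears its hydrogen and the methylene group with the carbonate on it. So the two substituents stand on neighbouring ring carbons, C7 and C4, and both of these atoms are drawn with a defined configuration. What about the ethyl group and the carbonate themselves? None of their bonds is on the list of changes.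

How far a bond has come means the share that it has made of its change in Wiberg bond order between the path's two ends; energies are electronic, at B3LYP-D3(BJ)/def2-SVP, in the gas phase, counted from the complex of the two partners. This step's barrier is 24.6 kcal/mol and its reaction energy -28.6 kcal/mol. The saddle point in numbers: C7-C4 2.19 Å (bond order 0.34) and C6-O2 1.91 Å (bond order 0.34). On the mean the two forming bonds have come 34% of their way at the saddle point; the 342 steps of its class computed alike show a median of 34%, eight of ten between 29% and 41%: this step lies inside that span. Halved at the median of their reaction energies, -30.7 kcal/mol, these steps show a median of 32% at the saddle points of the more downhill half and of 36% in the other half: 4 points apart, the more downhill half the less far along, but step by step the tie is weak (a correlation of +0.33 between reaction energy and progress; under +0.50): in this class the two halves do not part clearly; this step is of the less downhill half. Over 87 classes computed alike the classes' saddle points lie at a median of 27% in the most downhill third of the classes, by their median reaction energies (-107.9 kcal/mol to -31.5 kcal/mol), of 39% in the middle third and of 51% in the third at the uphill end (-9.5 kcal/mol to +39.7 kcal/mol); this step's class, at -30.7 kcal/mol, stands in the middle third; for related steps textbooks know this direction, the more downhill the earlier the saddle point, as the Hammond postulate. In this step's class the bonds have come within 7 points of the class's median in eight of ten or more of the steps: so much to allow for on a next step of the class.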